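Let us start with what stands on the board: `C/[N+:7]([O-:6])=[CH:5]/C1CC1` and `N#C/[CH:8]=[CH:4]/C#N`. In the molecule on the left, C5 carries a cyclopropyl group and one hydrogen. Its neighbour N7 carries a methyl group and O6, and the formal charges sit on those two atoms, plus on N7 and minus on O6. In the molecule on the right, C8 and C4 are joined by a double bond, each of them carries one cyano group and one hydrogen, and the two cyano groups are drawn trans.

Now we write the whole change as one line: `C/[N+:7]([O-:6])=[CH:5]/C1CC1.N#C/[CH:8]=[CH:4]/C#N>>C[N:7]1[O:6][C@H:4](C#N)[C@@H:8](C#N)[C@H:5]1C1CC1`. The new bonds are C5-C8 and O6-C4, made in the same step. C5-N7 drops to a single bond, and C8-C4 drops to a single bond as well. The product is a five-membered ring of one nitrogen, one oxygen and three carbons.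

Both paths make these same two bonds from the same two molecules. The fork lies in the configuration of the product. Path 2 ends at `C[N:7]1[O:6][C@H:4](C#N)[C@@H:8](C#N)[C@H:5]1C1CC1` and path 1 ends at `C[N:7]1[O:6][C@H:4](C#N)[C@@H:8](C#N)[C@@H:5]1C1CC1`. If we set the two drawings side by side, they differ at C5 alone.

What should the structures by themselves lead us to? The forecaster reasoned that path 2 would place the cyano group on C8 cis to the cyclopropyl ring, directly across the forming C5-C8 bond. The forecaster expected that this contact between the three-membered ring and the cyano group would cost real energy. The forecaster thought that path 1 would put a hydrogen in that place. The forecaster expected that the cyano group on C8 would then lie toward the methyl group on nitrogen, and that this contact would be looser. The forecaster argued that the repulsion of a slender cyano group would be limited even in the cis arrangement. The forecaster expected that path 1 would have the lower barrier, and it guessed a size for the gap between the two.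

Here the level is ωB97M-V/def2-TZVP//B3LYP-D3(BJ)/def2-SVP in the gas phase, energies are told in electronic energy and a barrier is measured from the separated molecules, save where something else is named. The blind forecast that path 1 would have the lower barrier holds: the barrier in electronic energy above the separated molecules at ωB97M-V/def2-TZVP//B3LYP-D3(BJ)/def2-SVP in the gas phase on path 1, 3.9 kcal/mol, is lower than that on path 2, 6.4 kcal/mol. The blind forecast of 1.5 kcal/mol for the gap by which path 1 would lie below the other, both barriers taken in electronic energy above the separated molecules at ωB97M-V/def2-TZVP//B3LYP-D3(BJ)/def2-SVP in the gas phase, came out 1.0 kcal/mol too small, which counts as a hit.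

Written as a single difference, the barrier in electronic energy above the separated molecules at ωB97M-V/def2-TZVP//B3LYP-D3(BJ)/def2-SVP in the gas phase of path 2 lies 2.5 kcal/mol above that of path 1. In the calculation, path 1 is favoured over path 2, of the paths computed.

What do the two transition states look like on the board? The bond orders are of Wiberg's kind, in the IAO basis and the charges are IAO charges, at B3LYP-D3(BJ)/def2-SVP. For path 1 the optimised structure has 2.08 Å for C5-C8 and 1.97 Å for O6-C4 at the transition state of path 1, and for path 2 it has 2.18 Å for C5-C8 and 1.94 Å for O6-C4 at the transition state of path 2. We can place both saddle points along their paths: the transition state is central in both paths. On path 2 we can also ask how the two new bonds stand against each other, and here at the transition state of path 2, O6-C4 and C5-C8 are about equally far along.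

Let us now hold the two structures next to each other, one quantity at a time. The two paths are about the same in the O6-C4 distance, the charge on C5, the charge on O6, the charge on C8 and the charge on C4, all at the transition state. We turn to C5-C8, where C5-C8 at the transition state of path 2, 2.18 Å, is longer than that bond at the transition state of path 1, 2.08 Å.

Does the C5-C8 distance go along with the barrier here?

In this pair the lower barrier in electronic energy above the separated molecules at ωB97M-V/def2-TZVP//B3LYP-D3(BJ)/def2-SVP in the gas phase goes with the shorter C5-C8 distance at the transition state.

Now the two products at the end of the line. The reaction energy in electronic energy between the separate, relaxed molecules of the two sides at ωB97M-V/def2-TZVP//B3LYP-D3(BJ)/def2-SVP in the gas phase on path 1, -30.1 kcal/mol, and that on path 2, -29.7 kcal/mol, are about the same.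

For the same two transition states, the barrier in electronic energy above the separated molecules at B3LYP-D3(BJ)/def2-SVP in the gas phase on path 1, 0.5 kcal/mol, is lower than that on path 2, 2.3 kcal/mol.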